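Which bonds have to be made and broken in this step: `c1coc(/[C:1]([CH3:3])=[CH:9]/[CH:8]=[O:7])c1>>c1coc([C:1](=[CH2:3])/[CH:9]=[CH:8]\[OH:7])c1`?

The bond to be made is H3-O7, and the bond to be broken is H3-C3.

As drawn, from left to right, this step is a [1,5] sigmatropic shift of hydrogen from a methyl group, cis to the carbonyl group, to the oxygen of an enone or enal, giving a dienol.

The reactant is an enal whose aldehyde carbon C8 bears one hydrogen and the carbonyl oxygen O7. C8 is joined to C9, which bears one hydrogen and stands double-bonded to C1. C1 bears no hydrogen: its other two neighbours are the furan ring, attached through the ring carbon next to the ring oxygen, and the methyl carbon C3, which holds H3 and two other hydrogens. In the same step, C3-C1 rises to a double bond, C1-C9 drops to a single bond, C9-C8 rises to a double bond and C8-O7 drops to a single bond. New in the product, `[CH2:3]=[C:1](/[CH:9]=[CH:8]\[OH:7])c1ccco1`, are the methylene end at C3, the hydroxyl group on C8 with the former H3 on O7, and a diene running from C3 through C1 and C9 to C8.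

Gas phase, electronic energies, barriers from the reactant at its lowest located minimum; the geometries come from B3LYP-D3(BJ)/def2-SVP.

27.8 kcal/mol at B3LYP-D3(BJ)/def2-SVP, 29.6 kcal/mol at ωB97M-V/def2-TZVP: this step's barrier moves by +1.8 kcal/mol between the two.

Computed alike, 225 steps of its class show a median move of +2.9 kcal/mol; eight of ten moves range from +2.1 kcal/mol to +3.7 kcal/mol: this step lies under the lower end of that span.

For a next step computed alike expect the barrier at ωB97M-V/def2-TZVP within 0.8 kcal/mol of its barrier at B3LYP-D3(BJ)/def2-SVP plus the class's median: eight of ten or more of the counted steps lay inside.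

Left as it stands, this step's 27.8 kcal/mol at B3LYP-D3(BJ)/def2-SVP lies 1.8 kcal/mol from its barrier at ωB97M-V/def2-TZVP; once the median is added the distance is 1.1 kcal/mol (the sum: 30.7 kcal/mol): outside the allowance.

This step is one of the 225 steps counted.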